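Starting from `FC(F)(F)/[CH:4]=[CH:1]/[CH:6]=[CH:7]/CCC/[CH:3]=[CH:9]/C(F)(F)F>>FC(F)(F)[C@@H:4]1[CH:1]=[CH:6][C@@H:7]2CCC[C@H:3]2[C@@H:9]1C(F)(F)F`, the bonds to make are C4-C9 and C7-C3, and the bonds to give up are one bond each out of the double bonds C4-C1, C6-C7 and C9-C3. The step drawn here, read from left to right, is an intramolecular Diels-Alder reaction.

Left side: one open carbon chain with a ring nowhere in it. C4, C1, C6 and C7 make up the diene, its two double bonds C4-C1 and C6-C7 joined through the single bond C1-C6. The third double bond, C9-C3, stands apart from them, linked to C7 by three methylene groups in a row. All three double bonds are drawn with their chain substituents on opposite sides. A trifluoromethyl group is on C4, at one end of the diene, and a second one is on C9, the outer carbon of the isolated double bond.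

Right side: C4-C9 joins the two carbons that bear the trifluoromethyl groups, and C7-C3 joins the two carbons that bear the methylene chain. C1-C6 rises to a double bond, the only one left in the molecule. The product has two rings. The six-membered ring runs C4, C1, C6, C7, C3, C9, and the five-membered ring holds C7, C3 and the three methylene carbons. The rings share C7-C3. C4, C7, C3 and C9 each keep one hydrogen and are now drawn as stereocentres. At the saddle point, the ring fusion at C7-C3 is trans.

By reaction energy is meant the difference between the reactant and the product, each at its lowest located minimum; the geometries come from B3LYP-D3(BJ)/def2-SVP and stay the same at both levels; all energies are electronic energies in the gas phase. This step's reaction energy reads -31.3 kcal/mol at B3LYP-D3(BJ)/def2-SVP and -33.0 kcal/mol at ωB97M-V/def2-TZVP; the shift is -1.7 kcal/mol. Within the class, over 360 counted steps, the shift has a median of -3.7 kcal/mol, eight of ten from -4.9 kcal/mol to -2.0 kcal/mol; this step, one of those counted, lies over that span. Given a further step of the class, the estimate of the reaction energy at ωB97M-V/def2-TZVP is the value at B3LYP-D3(BJ)/def2-SVP less 3.7 kcal/mol, give or take 1.7 kcal/mol, that span's farthest reach from its median; what the margin covers is the shift's spread among the counted steps, not the error of either level. Worked on this step, -31.3 kcal/mol less 3.7 kcal/mol makes -35.0 kcal/mol; the calculation at ωB97M-V/def2-TZVP has -33.0 kcal/mol, a gap of 2.0 kcal/mol, outside the margin.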